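Bonds to track in `C[Si](C)(C)[C:8]1=[CH:4][CH2:6][CH:1]=[CH:3][CH2:7]1>>C[Si](C)(C)[c:8]1[cH:4][cH:6][cH:1][cH:3][cH:7]1.[H][H]`: H6-H7 forms, C6-H6 breaks, C7-H7 breaks. The step drawn here, read from left to right, is a loss of dihydrogen from a cyclohexa-1,4-diene to an arene.

Reactant: a six-membered carbon ring, read round as C8, C4, C6, C1, C3, C7, with a trimethylsilyl group on C8. Its double bonds are C4-C8 and C3-C1. C6 and C7 are the two ring methylene carbons, each with two hydrogens, and one of each pair is named here after its carbon: H6 on C6, H7 on C7. Worth noting for later: C6 and C7 aren't neighbours. Two ring atoms lie between them on either way round, C4 and C8 on one, C1 and C3 on the other. C7 is bonded to the silyl-bearing C8, while the neighbours of C6 are the alkene carbons C4 and C1, each with one hydrogen. Products: trimethylsilylbenzene and dihydrogen. H6 leaves C6 and H7 leaves C7, and each of those carbons ends with one hydrogen. The ring single bonds C6-C4, C6-C1, C8-C7 and C7-C3 gain double-bond character.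

Every barrier is taken from the reactant at its lowest located minimum; the structures are the gas-phase ones throughout, and a solvent model is laid on them in single-point calculations; the level is B3LYP-D3(BJ)/def2-SVP throughout, and the kind of energy is electronic. This step has a barrier of 44.2 kcal/mol in a conductor-like polarizable continuum model of acetonitrile and one of 44.5 kcal/mol in the SMD (solvation model based on density) continuum model of acetonitrile; that makes a shift of +0.3 kcal/mol. In the class as counted, 117 steps, the same change of model shifts the barrier by +0.3 kcal/mol in the median, and by +0.2 kcal/mol to +0.3 kcal/mol in eight of ten; this step, itself counted, lies at the upper edge of that span. Where a further step of this class comes in, to get the barrier in the SMD model of acetonitrile, add 0.3 kcal/mol to the one in the conductor-like model of acetonitrile, the margin being 0.1 kcal/mol, the span's greatest distance from the median; what the margin covers is the shift's spread among the counted steps, not a model's error. Put to this step, the rule gives 44.2 kcal/mol plus 0.3 kcal/mol, or 44.5 kcal/mol: to the tenth the barrier computed in the SMD model of acetonitrile; had nothing been added, 0.3 kcal/mol would lie between the two.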